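A: Here is the step as drawn: `c1cccc(c1-c1n[c:2](n2c(n1)c(CCC)nc2C)[O-:9])OCC.c1(ccc(cc1)[CH2:3][Br:4])F>>c12nc(n[c:2](n1c(C)nc2CCC)[O:9][CH2:3]c1ccc(F)cc1)-c1ccccc1OCC.[Br-:4]`. On the substrate, O9 carries the formal negative charge and stands on C2, a ring carbon between two ring nitrogens. One of these is the bridgehead nitrogen, and across it lies the carbon with the methyl group. The other nitrogen leads on to the carbon with the ethoxyphenyl group.

B: And the other partner?

A: On the fluorobenzyl bromide, C3 is a methylene carbon. It bears Br4 and a phenyl ring with fluorine para to it.

B: Which bonds have to change?

A: O9-C3 forms and C3-Br4 breaks. The step is a displacement of halide from an alkyl halide by an aryloxide.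

B: So C3 is the atom with one bond on each side of the equation to ask about. What are the two distances at the two sides, and what are they at the transition state?

A: The optimised structures have a C3-Br4 separation of 1.99 Å at the path's start and an O9-C3 distance of 1.46 Å at the path's product end. The saddle point shows 2.01 Å for O9-C3 and 2.54 Å for C3-Br4 in the transition state. For what follows, bond orders (Wiberg) and charges are from GFN2-xTB.

B: On that scale, what do the two bonds show at the saddle point?

A: The calculation shows O9-C3 with a bond order of 0.31 in the transition state and C3-Br4 with a bond order of 0.45.

B: O9 has a second neighbour, though. What does its bond to the ring show?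

A: That bond appears as C2-O9 with a bond order of 1.40.

B: Which partner gives electrons?

A: The substrate has given up charge at the saddle point, and the fluorobenzyl bromide has taken up charge at the saddle point.

B: Then how high is the step?

A: For energies, the zero is the two partners' complex, in gas-phase free energy (1 atm, 298 K, low modes treated after Grimme), save where noted. The source of geometries and energies is the neural network potential OrbMol v2. In the calculation this step has a barrier that comes to 18.7 kcal/mol. A single initial conformer underlies the barrier. The potential aims to copy ωB97M-V in def2-TZVPD.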